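Start with what is drawn. You have two four-membered rings, `C[C@@:9]1(Oc2ccccc2)[CH:6]=[CH:3][CH2:4]1` and `CC(C)(C)O[C@:9]1(C)[CH:6]=[CH:3][CH2:4]1`, and they differ in one group only. In both, C9 carries a methyl group and an oxygen, C6 and C3 are joined by the ring's double bond, and C4 is the ring's methylene carbon. On the oxygen sits a phenyl ring in the phenoxy member and a tert-butyl group in the tert-butoxy member.

What has to happen? Set the products `[CH2:4]=[CH:3]/[CH:6]=[C:9](\C)Oc1ccccc1` and `[CH2:4]=[CH:3]/[CH:6]=[C:9](\C)OC(C)(C)C` beside the rings: C9-C4 breaks, C9-C6 rises to a double bond, C3-C4 rises to a double bond, and C6-C3 drops to a single bond. Where does the change sit? The varied group is bonded through its oxygen to C9, an atom that loses a bond.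

What would you expect from the structures alone? The forecaster reasoned that the oxygen group would rotate outward in both members. It reasoned that this oxygen would feed a lone pair into the breaking C9-C4 bond. In the tert-butoxy group that lone pair should be fully available. In the phenoxy group it should be shared with the ring, which would make the oxygen a weaker donor. A second, smaller help was expected from the room the tert-butoxy group would gain as C9 flattens. The forecaster expected the tert-butoxy member to have the lower barrier, and it guessed a figure for the gap.

Energies first: energies are given in electronic energy at ωB97M-V/def2-TZVP//B3LYP-D3(BJ)/def2-SVP in the gas phase, unless something else is named, and a barrier is counted from the reactant at its lowest located minimum. The blind forecast that the tert-butoxy member would have the lower barrier holds: the barrier in electronic energy above the reactant at its lowest located minimum at ωB97M-V/def2-TZVP//B3LYP-D3(BJ)/def2-SVP in the gas phase for the phenoxy member, 32.2 kcal/mol, is higher than that for the tert-butoxy member, 28.7 kcal/mol. As to the size of the gap, the blind forecast of 2.5 kcal/mol for the gap by which the tert-butoxy member would lie below the other, both barriers taken in electronic energy above the reactant at its lowest located minimum at ωB97M-V/def2-TZVP//B3LYP-D3(BJ)/def2-SVP in the gas phase, came out 1.0 kcal/mol too small, which counts as a hit.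

What does swapping the group on C9 do to the barrier, then? The barrier in electronic energy above the reactant at its lowest located minimum at ωB97M-V/def2-TZVP//B3LYP-D3(BJ)/def2-SVP in the gas phase of the phenoxy member lies 3.5 kcal/mol above that of the tert-butoxy member.

Now turn to the transition states. By bond order is meant the Wiberg bond order in the IAO basis, at B3LYP-D3(BJ)/def2-SVP. The bond to ask about is C9-C4, on the carbon that holds the varied group. How far has it come in each member, and how long is it? The two members are about the same in the C9-C4 distance and the share of its change in bond order that C9-C4 has made, all at the transition state. And where on the path does the saddle point sit? The transition state is central in both members.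

Where does the step end? The reaction energy in electronic energy between the separate, relaxed molecules of the two sides at ωB97M-V/def2-TZVP//B3LYP-D3(BJ)/def2-SVP in the gas phase for the tert-butoxy member, -12.8 kcal/mol, is lower than that for the phenoxy member, -11.2 kcal/mol.

Finally, look at the barriers at the level of the geometries: the barrier in electronic energy above the reactant at its lowest located minimum at B3LYP-D3(BJ)/def2-SVP in the gas phase for the phenoxy member, 28.0 kcal/mol, is higher than that for the tert-butoxy member, 24.6 kcal/mol.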